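Start with the groups on the reacting atoms, and keep the drawn reaction in front of you: `Fc1c(F)c(F)c(/[C:6]([CH3:5])=[N:7]\[OH2+:3])c(F)c1F>>Fc1c(F)c(F)c([C:6]#[N+:7][CH3:5])c(F)c1F.[OH2:3]`. On the left you have a carbon-nitrogen double bond between C6 and N7. What does C6 carry? Besides N7 it has two groups: the methyl group, whose carbon is C5, and a fluorinated ring. That ring has six carbons; five of them bear a fluorine atom, and the sixth is the point of attachment. And N7? Besides C6 it carries O3, and O3 has two hydrogens and the formal positive charge. You can read that end of the structure as a water molecule still attached to nitrogen.

Now look at the right-hand side. What do you find there? Two products. One is a water molecule, `[OH2:3]`, which holds O3. The other is `[CH3:5][N+:7]#[C:6]c1c(F)c(F)c(F)c(F)c1F`: C6 carries the ring and a triple bond to N7, and N7 carries the methyl group and the formal positive charge.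

Follow the methyl group, then: it stands on C6 in the reactant and on N7 in the product. Which bonds must change to get there? C5-C6 breaks, N7-O3 breaks and C5-N7 forms, which makes two bonds lost and one new. C6-N7, drawn double on the left, is drawn triple on the right. The ring and its fluorine atoms stay as drawn on both sides of the arrow. The whole change makes up one step with one saddle point.

Energies are electronic, at B3LYP-D3(BJ)/def2-SVP; the barrier is counted from the minimum at the reactant end of the path; each number in a solvent rests on single points at the gas-phase geometries and is set against the gas phase; 0.5 kcal/mol or less counts as about the same. For this step the calculation gives a barrier of 16.8 kcal/mol in the gas phase. C5 is the atom that changes partner in this step: C6 on the left, N7 on the right. In the conductor-like model acetonitrile raises the barrier by 5.4 kcal/mol and toluene raises it by 3.0 kcal/mol. O3 is bonded to N7 on the left and to hydrogen alone on the right. In SMD acetonitrile raises the barrier by 1.3 kcal/mol and toluene raises it by 0.4 kcal/mol: the second counts as about the same as in the gas phase. C6 keeps the ring on both sides of the arrow. Between the conductor-like model and SMD the barrier differs most for acetonitrile: by 4.1 kcal/mol, SMD's being the lower. Charges are IAO charges. The labelled atoms are, as drawn, C5, C6, N7 and O3: at them C5-N7 forms, C5-C6 breaks, N7-O3 breaks, and C6-N7 is drawn double in the reactant and triple in the product. The labelled atoms bear 0.23 e more charge, whatever its sign, at the transition state than at the reactant end of the path. In every 100 steps computed alike whose labelled atoms bear over 0.10 e more charge, signs aside, at the transition state, acetonitrile in the conductor-like model lowers the barrier in 71, raises it in 9 and leaves it about the same in 20: this step belongs to the 9 with the higher barrier; in SMD acetonitrile raises this step's barrier.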